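At the reactant end of the path, before any bond has started to change, the molecule is a cyclobutenone with a four-membered carbon ring, `C[Si](C)(C)[C@@H]1C(=O)C=C1C1CC1`. The step as drawn, with its reacting atoms labelled, is `C[Si](C)(C)[C@@H:2]1[C:5](=O)[CH:8]=[C:7]1C1CC1>>C[Si](C)(C)/[CH:2]=[C:7](\C1CC1)[CH:8]=[C:5]=O`. As drawn, from left to right, this step is an electrocyclic ring opening of a cyclobutenone to a vinylketene.

Reading round the ring of the reactant, C2 is bonded to C5 and to C7, C5 is bonded to C8, and C8 is joined to C7 by the drawn double bond. C5 is the carbonyl carbon, with its oxygen doubly bonded. C2 is a saturated stereocentre that carries one hydrogen and the trimethylsilyl group, attached through silicon. C7 carries the cyclopropyl group, and C8 carries one hydrogen. The two substituents therefore sit on neighbouring ring atoms, C2 and C7, and C2 is also the neighbour of the carbonyl carbon. C8 bears no group beyond its hydrogen.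

On the product side the ring is gone. The four former ring carbons form an open chain in the order C2, C7, C8, C5, and the oxygen stands at the end of that chain on C5. One bond breaks: C5-C2, the link between the carbonyl carbon and the carbon bearing silicon. No bond forms between atoms that are unbonded in the reactant. The other three changes are changes of order. C5-C8 rises to a double bond, so C5 ends up doubly bonded to both C8 and oxygen. C7-C2 rises to a double bond, and C8-C7 drops to a single bond. The carbon-oxygen double bond is drawn the same way in both structures.

The groups stay where they were: the trimethylsilyl group and its hydrogen on C2, the cyclopropyl group on C7, the hydrogen on C8. C2 is now an alkene carbon, and the stereocentre of the reactant is gone. As drawn, the product has a defined geometry at C7-C2, with the trimethylsilyl group cis to the cyclopropyl group and trans to C8. Reactant and product are isomers.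

A bond's progress is the share made of its change in Wiberg bond order from end to end of the path; the energies, electronic, in the gas phase, at B3LYP-D3(BJ)/def2-SVP, count from the minimum at the reactant end of the path. The barrier comes to 24.5 kcal/mol, the reaction energy to +2.4 kcal/mol. At the saddle point C5-C2 measures 2.12 Å (bond order 0.42). The 632 steps of its class, computed alike, have a median of 59% for how far the breaking bond has come at the saddle point, and eight of ten lie between 56% and 63%; here it is 57%: this step lies at the lower edge of that span, within a point of its end. Cut in two at their median reaction energy, -1.5 kcal/mol, these steps part so: the half with the lower reaction energies has its saddle points at a median of 58%, the other half at 60%: in this class the bonds have come less far at the saddle points of the steps with the lower reaction energies; this step is of the half with the higher reaction energies. Three classes computed alike, in the order of their median reaction energies, each with that median and with the median of how far the bonds have come at its saddle points: 274 steps of the kind a retro-Diels-Alder loss of dinitrogen from a 3,6-dihydropyridazine to a diene: -31.5 kcal/mol, 38%; 162 steps of the kind a [3,3]-sigmatropic rearrangement of an allylic cyanate or thiocyanate to an isocyanate or isothiocyanate: -29.8 kcal/mol, 38%; this step's own class, 632 steps: -1.5 kcal/mol, 59%. A next step of this step's class has 4 points to allow for around the class's median: eight of ten or more of its steps keep within that; less far the lower that next step's reaction energy.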